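I look at the groups on the reacting atoms as drawn: `F/[CH:9]=[CH:5]/[CH:4]=[CH2:1].C[Si](C)(C)C[CH:3]=[O:6]>>C[Si](C)(C)C[C@@H:3]1[CH2:1][CH:4]=[CH:5][C@H:9](F)[O:6]1`. Fluorine sits on C9, at one end of the diene chain. C1, at the other end, is a bare methylene. C3 is the aldehyde carbon, and it carries O6 and a trimethylsilylmethyl group. The step drawn here, read from left to right, is a hetero-Diels-Alder reaction of a diene with a heterodienophile.

I commit to the bookkeeping. Two bonds form: C1-C3 and C9-O6. C3-O6 drops to a single bond. C1-C4 and C5-C9 each drop to a single bond too, and C4-C5 rises to a double bond. The product is a ring of six atoms, with fluorine on C9 right beside O6.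

What should this cost? The forecaster reasoned that an aldehyde is a poor partner for a diene on its own, and it expected the thermal climb to suffer for that. What should it pay back? The forecaster reasoned that two pi bonds would be traded for two sigma bonds and a ring. It expected the fluorine beside the ring oxygen to add further stabilization. It expected a clearly exothermic step, tempered by the lost conjugation of the diene.

Now I need an energy, so I fix the convention: unless something else is named, barriers are counted from the separated molecules and given in electronic energy, in the gas phase, at ωB97M-V/def2-TZVP//B3LYP-D3(BJ)/def2-SVP. The calculated transition state closes a ring of six reacting atoms, and it is endo. The calculation gives a barrier of 24.6 kcal/mol in electronic energy above the separated molecules at ωB97M-V/def2-TZVP//B3LYP-D3(BJ)/def2-SVP in the gas phase. The blind forecast of 26.0 kcal/mol for the barrier in electronic energy above the separated molecules at ωB97M-V/def2-TZVP//B3LYP-D3(BJ)/def2-SVP in the gas phase was 1.4 kcal/mol too high, which counts as a hit.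

I go through the kinds of energy one at a time. Zero-point energy gives a barrier of 26.8 kcal/mol in electronic energy with zero-point energy above the separated molecules at ωB97M-V/def2-TZVP//B3LYP-D3(BJ)/def2-SVP in the gas phase. Enthalpy gives a barrier of 25.6 kcal/mol in enthalpy above the separated molecules at ωB97M-V/def2-TZVP//B3LYP-D3(BJ)/def2-SVP in the gas phase. Free energy gives a barrier of 40.5 kcal/mol in free energy (harmonic, 1 atm) above the separated molecules at ωB97M-V/def2-TZVP//B3LYP-D3(BJ)/def2-SVP in the gas phase.

The low modes come next. The treatment after Grimme places each vibration's entropy between that of a harmonic oscillator and that of a free rotor, closer to the rotor the softer the vibration, while zero-point energy and enthalpy stay harmonic. That treatment gives a barrier of 41.1 kcal/mol in free energy (low modes after Grimme, 1 atm) above the separated molecules at ωB97M-V/def2-TZVP//B3LYP-D3(BJ)/def2-SVP in the gas phase.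

Then I change the standard state. The two free energies become a barrier of 38.6 kcal/mol in free energy (harmonic, 1 M) above the separated molecules at ωB97M-V/def2-TZVP//B3LYP-D3(BJ)/def2-SVP in the gas phase and a barrier of 39.2 kcal/mol in free energy (low modes after Grimme, 1 M) above the separated molecules at ωB97M-V/def2-TZVP//B3LYP-D3(BJ)/def2-SVP in the gas phase.

Now the starting point. The two partners can settle into a complex, and I count from there. In electronic energy I get a barrier of 27.1 kcal/mol in electronic energy above the complex of the two partners at ωB97M-V/def2-TZVP//B3LYP-D3(BJ)/def2-SVP in the gas phase. In free energy I get a barrier of 31.6 kcal/mol in free energy (harmonic, 1 atm) above the complex of the two partners at ωB97M-V/def2-TZVP//B3LYP-D3(BJ)/def2-SVP in the gas phase.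

Last, I ask where the step leads. The step has a reaction energy that comes to -31.3 kcal/mol in electronic energy between the separate, relaxed molecules of the two sides at ωB97M-V/def2-TZVP//B3LYP-D3(BJ)/def2-SVP in the gas phase. The blind forecast of -22.0 kcal/mol for the reaction energy in electronic energy between the separate, relaxed molecules of the two sides at ωB97M-V/def2-TZVP//B3LYP-D3(BJ)/def2-SVP in the gas phase was 9.3 kcal/mol too high. The path has a reaction energy that comes to -28.8 kcal/mol in electronic energy between the minima at the two ends of the path at ωB97M-V/def2-TZVP//B3LYP-D3(BJ)/def2-SVP in the gas phase. I also read a reaction energy that comes to -25.1 kcal/mol in electronic energy between the minima at the two ends of the path at B3LYP-D3(BJ)/def2-SVP in the gas phase.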